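`CC(C)/[CH:8]=[CH:10]/[CH:2]=[CH:7]\[CH:3]=[CH:4]/[CH:11]=[CH2:1]`

Look at the chain as drawn and read it from end to end. An isopropyl group sits on C8, at one terminus, and C1 at the other terminus is a bare methylene end. Between them stand C10, C2, C7, C3, C4 and C11, each carrying one hydrogen, with double and single bonds in turn along the chain. Here is the reaction: `CC(C)/[CH:8]=[CH:10]/[CH:2]=[CH:7]\[CH:3]=[CH:4]/[CH:11]=[CH2:1]>>CC(C)[C@H:8]1[CH2:1]\[CH:11]=[CH:4]/[CH:3]=[CH:7]\[CH:2]=[CH:10]/1`.

What changes? C1-C8 forms, the two ends of the chain join, and so an eight-membered ring closes. Along the chain, C1-C11, C4-C3, C7-C2 and C10-C8 each drop to a single bond, and C11-C4, C3-C7 and C2-C10 each rise to a double bond. As drawn, from left to right, this step is an 8 pi electrocyclic ring closure of an octatetraene. The barrier is counted from the lowest conformer of the tetraene; the reactant end of the computed path is a coiled form of the chain that lies above that conformer, so the small height over that end is not the barrier of the reaction.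

The saddle point and the minima on both sides were optimised at B3LYP-D3(BJ)/def2-SVP, and every other level is a single point on those geometries. So you have two questions. How high is the barrier at each level? And how far does each value stand from the one at the level of the geometries? The setting, unless another is named: electronic energy, B3LYP-D3(BJ)/def2-SVP, the gas phase, with a barrier measured from the reactant at its lowest located minimum.

How high, then? Begin with the level that located the saddle point, where the calculation gives a barrier that comes to 12.7 kcal/mol above the reactant at its lowest located minimum, in electronic energy at B3LYP-D3(BJ)/def2-SVP in the gas phase. Exchange the basis set, and you read a barrier that comes to 12.2 kcal/mol above the reactant at its lowest located minimum, in electronic energy at B3LYP-D3(BJ)/6-31G(d)//B3LYP-D3(BJ)/def2-SVP in the gas phase. Turn to the second functional, and on those geometries you find a barrier that comes to 12.0 kcal/mol above the reactant at its lowest located minimum, in electronic energy at PBE0-D3(BJ)/def2-SVP//B3LYP-D3(BJ)/def2-SVP in the gas phase. Give that functional its other basis set, and there stands a barrier that comes to 13.3 kcal/mol above the reactant at its lowest located minimum, in electronic energy at PBE0-D3(BJ)/def2-TZVP//B3LYP-D3(BJ)/def2-SVP in the gas phase. The third functional comes out with a barrier that comes to 16.7 kcal/mol above the reactant at its lowest located minimum, in electronic energy at ωB97M-V/def2-TZVP//B3LYP-D3(BJ)/def2-SVP in the gas phase.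

Now the product side. Where does the ring lie against the chain? Take the levels in the same order, and you begin with a -7.7 kcal/mol reaction energy between the reactant and the product, each at its lowest located minimum, in electronic energy at B3LYP-D3(BJ)/def2-SVP in the gas phase. The exchanged basis set gives a -7.6 kcal/mol reaction energy between the reactant and the product, each at its lowest located minimum, in electronic energy at B3LYP-D3(BJ)/6-31G(d)//B3LYP-D3(BJ)/def2-SVP in the gas phase. The second functional brings a -13.0 kcal/mol reaction energy between the reactant and the product, each at its lowest located minimum, in electronic energy at PBE0-D3(BJ)/def2-SVP//B3LYP-D3(BJ)/def2-SVP in the gas phase, and with its other basis set you read a -9.9 kcal/mol reaction energy between the reactant and the product, each at its lowest located minimum, in electronic energy at PBE0-D3(BJ)/def2-TZVP//B3LYP-D3(BJ)/def2-SVP in the gas phase. The third functional gives a -11.6 kcal/mol reaction energy between the reactant and the product, each at its lowest located minimum, in electronic energy at ωB97M-V/def2-TZVP//B3LYP-D3(BJ)/def2-SVP in the gas phase.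

Back to the barrier, and to your second question. Take the exchanged basis set to start with: from B3LYP-D3(BJ)/def2-SVP to B3LYP-D3(BJ)/6-31G(d)//B3LYP-D3(BJ)/def2-SVP the barrier, counted from the reactant at its lowest located minimum, moves by 0.5 kcal/mol: the two values count as about the same; both barriers are in electronic energy in the gas phase. What about the second functional? From B3LYP-D3(BJ)/def2-SVP to PBE0-D3(BJ)/def2-SVP//B3LYP-D3(BJ)/def2-SVP the barrier, counted from the reactant at its lowest located minimum, moves by 0.7 kcal/mol: the two values count as about the same; both barriers are in electronic energy in the gas phase. And with its other basis set? From B3LYP-D3(BJ)/def2-SVP to PBE0-D3(BJ)/def2-TZVP//B3LYP-D3(BJ)/def2-SVP the barrier, counted from the reactant at its lowest located minimum, moves by 0.6 kcal/mol: the two values count as about the same; both barriers are in electronic energy in the gas phase. That leaves the third functional: from B3LYP-D3(BJ)/def2-SVP to ωB97M-V/def2-TZVP//B3LYP-D3(BJ)/def2-SVP the barrier, counted from the reactant at its lowest located minimum, rises by 4.0 kcal/mol; both barriers are in electronic energy in the gas phase.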